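`Fc1c(F)c(F)c([C@@H:6]([F:2])[CH2:3][SiH3:5])c(F)c1F`

The carbon C6 of `Fc1c(F)c(F)c([C@@H:6]([F:2])[CH2:3][SiH3:5])c(F)c1F` bears the fluorine F2, one hydrogen and a pentafluorophenyl ring, and the neighbouring methylene carbon C3 bears a silyl group, whose silicon Si5 carries three hydrogens. The reaction as drawn is `Fc1c(F)c(F)c([C@@H:6]([F:2])[CH2:3][SiH3:5])c(F)c1F>>Fc1c(F)c(F)c([CH:6]=[CH2:3])c(F)c1F.[F:2][SiH3:5]`. The step drawn here, read from left to right, is a four-centre beta-elimination of a 2-substituted ethylsilane. The reactant is a neutral open-chain silane in which Si5, C3, C6 and F2 form one unbranched sequence of atoms, and C6 is a stereocentre of defined configuration. Silicon and the reacting fluorine stand on adjacent carbons, and Si5 and F2 share no bond in the reactant. Two bonds break in the step, C6-F2 and Si5-C3, and the new bond Si5-F2 forms between atoms that are attached to different carbons in the reactant. One molecule gives two neutral products. In pentafluorostyrene, `[CH2:3]=[CH:6]c1c(F)c(F)c(F)c(F)c1F`, C3-C6 is now a double bond, C6 bears the ring and one hydrogen, C3 is a methylene end, and the stereocentre is gone. In fluorosilane, `[F:2][SiH3:5]`, Si5 bears F2 and three hydrogens. Counted from the reactant at its lowest located minimum: electronic energies, gas phase, geometries from B3LYP-D3(BJ)/def2-SVP throughout. The barrier of this step: 35.5 kcal/mol at M06-2X/def2-TZVP; 32.2 kcal/mol at ωB97M-V/def2-TZVP; the move, -3.3 kcal/mol. In its class, 114 steps computed alike, the same change comes to -0.7 kcal/mol in the median and to between -3.0 kcal/mol and +0.3 kcal/mol in eight of ten: this step lies under the lower end of that span. A median move of -0.7 kcal/mol is less than the scatter around it: the allowance counts for more than the median; take the barrier at M06-2X/def2-TZVP of a next step computed alike and add the median of its class; the barrier at ωB97M-V/def2-TZVP should lie within 2.3 kcal/mol of that: of the steps counted, eight of ten or more bear that out. Taken as it is, this step's barrier at M06-2X/def2-TZVP misses the one at ωB97M-V/def2-TZVP by 3.3 kcal/mol; with the median added the sum reads 34.8 kcal/mol and misses by 2.6 kcal/mol: outside the allowance. This step is itself among the 114 steps counted.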